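A: `C=[C:11](C)[NH2:6].N[CH:5]=[CH2:8]>>C=[C:11](C)[CH2:8][CH:5](N)[NH2:6]` and `[H]/N=[C:7](\[C:1]#[CH:3])[NH:9]C>>[H]/N=[c:7]1\[cH:3][c:1]1[NH:9]C`: the first reaction and the second reaction. Between the joining of two enamines into one open-chain diamine and the closing of a single ethynyl amidine into a three-membered ring, which has the higher barrier in electronic energy, and is the gap between the two still there in free energy?
B: Start with the amino groups of the first reaction, and say which carbon bears each.
A: Two molecules go in. One is `C=[C:11](C)[NH2:6]`, a propene whose middle carbon C11 carries the amino group N6, a methyl group and a double bond to a terminal methylene. The other is `N[CH:5]=[CH2:8]`, an ethene with an amino group on C5 and an unsubstituted methylene end, C8. Both are enamines: in each, a nitrogen is bonded to a carbon of a carbon-carbon double bond.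
B: N6 is the group to follow. Name its bonds.
A: C11-N6 breaks and N6-C5 forms: the amino group leaves C11 and arrives at C5. In the place that N6 vacates, C11-C8 forms. C5-C8 drops to a single bond.
B: List the atoms around C11 that take part at the saddle point.
A: C11, N6, C5 and C8: the reacting atoms form a ring of four at the saddle point.
B: Describe the product around C5.
A: `C=[C:11](C)[CH2:8][CH:5](N)[NH2:6]` is one open chain. C5 now carries two amino groups, its own and N6, plus one hydrogen, and it is linked through the methylene C8 to C11. New at the end are a carbon with two amino groups and a carbon-carbon single bond between what had been two molecules. Gone is the enamine arrangement of both starting molecules.
B: Now the amidine carbon C7 of the second reaction.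
A: A single molecule goes in, `[H]/N=[C:7](\[C:1]#[CH:3])[NH:9]C`. C7 carries a double bond to an imine nitrogen with one hydrogen, a single bond to the methylamino nitrogen N9, and a single bond to C1 of an ethynyl group, whose terminal carbon is C3.
B: Follow the methylamino group N9.
A: N9-C7 breaks and N9-C1 forms: the methylamino group goes from the amidine carbon to the neighbouring alkyne carbon. C7-C3 forms as well and ties the amidine carbon to the terminal carbon of the ethynyl group. C7, N9, C1 and C3 are the reacting atoms, and they form a ring of four at the saddle point.
B: C7 was bonded to C1 from the start. Describe the product with C3 attached too.
A: The product `[H]/N=[c:7]1\[cH:3][c:1]1[NH:9]C` has a three-membered carbon ring, with the imine nitrogen outside the ring on C7, the methylamino group on C1 and one hydrogen on C3. The triple bond of the starting molecule is absent from the product as drawn. Nothing is added and nothing is split off: the product is an isomer of the amidine.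
B: Compare the two nitrogen shifts, group by group.
A: Alike: in each drawing a nitrogen group leaves a carbon that bears a double bond and is handed to one carbon of a carbon-carbon multiple bond, while the carbon it left bonds to the other carbon of that multiple bond. Each drawing has two bonds that form and one that breaks. Unlike: the multiple bond is the double bond of another molecule in the first reaction and a triple bond of the same molecule in the second reaction; the first reaction ends in an open chain, the second in a ring; an imine nitrogen appears in the second reaction alone. Counting what goes in, two molecules go into the first reaction, one into the second reaction; in neither is a hydrogen among the atoms whose bonds form or break.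
A: All barriers here stand at ωB97M-V/def2-TZVP on geometries from B3LYP-D3(BJ)/def2-SVP in the gas phase; the first reaction's barriers are counted from the separated molecules, the second's from the minimum at the reactant end of the path. Temperature 298.15 K; zero-point and thermal terms from a frequency calculation at B3LYP-D3(BJ)/def2-SVP. From electronic energy to free energy, the first reaction's barrier in kcal/mol reads 61.5 (electronic energy), 62.2 (zero-point energy added), 61.2 (enthalpy), 74.7 (free energy, harmonic, 1 atm), 73.0 (free energy, low modes after Grimme, 1 M). From electronic energy to free energy, the second reaction's barrier in kcal/mol reads 75.7 (electronic energy), 72.8 (zero-point energy added), 72.6 (enthalpy), 73.2 (free energy, harmonic, 1 atm), 73.0 (free energy, low modes after Grimme, 1 M).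
B: The enamine pair starts as two molecules, the amidine as one.
A: From 1 atm to 1 M: the first reaction's free-energy barrier, in which two molecules become one saddle point, falls by 1.9 kcal/mol at 298.15 K (RT ln 24.46); the second reaction's, in which one species goes in, stays as it is. What is left of the last step once the standard state is set aside, +0.2 in the first reaction and -0.2 kcal/mol in the second, is the low modes' treatment after Grimme.
B: Back to the opening question on the enamine pair and the ethynyl amidine.
A: For the amino transfer between two molecules and the ring closure within one, the calculation finds that in electronic energy the second reaction's barrier is the higher by 14.2 kcal/mol; in free energy (low modes after Grimme, 1 M) the two lie within 1.0 kcal/mol of each other: the gap has closed to within that mark.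
B: Place the four-atom ring around N6 among its relatives.
A: Among the 346 reactions from two molecules, with no hydrogen among the atoms whose bonds form or break, whose changing bonds close a ring of four, the step from enthalpy to free energy (harmonic, 1 atm) has a median of +13.6 and its first and last tenth at +12.3 and +14.9 kcal/mol: the first reaction's, +13.5 kcal/mol, lies between these two tenths. Turning to the amidine's four-atom ring, +0.6 kcal/mol is the second reaction's step from enthalpy to free energy (harmonic, 1 atm); the 2,894 reactions from one molecule, with no hydrogen among the atoms whose bonds form or break, whose changing bonds close a ring of four, have a median of +0.8, with the first tenth at -0.8 and the last at +1.9 kcal/mol: it lies between the two tenths.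
B: Put the two nitrogen shifts next to each other.
A: Side by side, going from enthalpy to free energy (harmonic, 1 atm) moves the first reaction's barrier by +13.5 and the second reaction's by +0.6 kcal/mol: the first reaction's step is the higher by 12.9 kcal/mol. When C11-C8 forms and N6-C5 forms, two molecules are one structure at the saddle point. Of the first reaction's step of +13.5 kcal/mol from enthalpy to free energy (harmonic, 1 atm), translation gives +10.6, rotation +5.5, the vibrations -2.6 kcal/mol. The amidine, in which N9-C1 forms and C7-C3 forms, is one molecule and still one structure at its saddle point. Of the second reaction's step of +0.6 kcal/mol from enthalpy to free energy (harmonic, 1 atm), translation gives 0.0, rotation 0.0, the vibrations +0.6 kcal/mol. Split by kind of motion, of the two steps from enthalpy to free energy, the motion of whole molecules (translation and rotation) gives +16.1 in the first reaction and 0.0 kcal/mol in the second reaction: in the first reaction the vibrations give back a part of what the lost motion costs. The step from enthalpy to free energy is the higher for the reaction from two molecules, as in 100 of 100 pairs of this kind. Where two molecules must meet, the saddle point has less freedom of motion than the separate molecules; the entropy lost, times the temperature, adds to the free-energy barrier.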